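Question: for the step `C=N/[CH:2]=[C:6](\[OH:5])[C:1](=C)C>>[H]/[O+:5]=[C-:6]\[CH:2](N=C)[C:1](=C)C`, describe what happens from the structures, and state how high the barrier comes out at each level applied to it.

Answer. In the reactant `C=N/[CH:2]=[C:6](\[OH:5])[C:1](=C)C`, C6 carries three things: the hydroxyl oxygen O5, the double bond to C2, and the isopropenyl carbon C1, which itself bears a methyl group and a terminal methylene. C2 carries one hydrogen and the nitrogen of a methylene imine group. In the product `[H]/[O+:5]=[C-:6]\[CH:2](N=C)[C:1](=C)C`, the isopropenyl group stands on C2, and C6 keeps only two neighbours, O5 and C2. C6 is drawn with a negative formal charge and O5, still bearing its hydrogen, with a positive one. The imine group and the isopropenyl double bond are drawn unchanged on both sides.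

The bookkeeping is then short. C1-C2 forms. C6-C1 breaks. C6-C2 drops to a single bond, and C6-O5 rises to a double bond. The isopropenyl group shifts from one carbon to its neighbour. At the saddle point C1, C2 and C6 form a ring of three atoms, and the changing bond to O5 lies outside that ring.

What do the drawn structures leave open? How high is the barrier for such a shift, what does the product with its separated formal charges cost relative to the reactant, and how do both numbers differ between the levels used?

As a convention, energies are given in electronic energy at B3LYP-D3(BJ)/def2-SVP in the gas phase, unless something else is named, and a barrier is counted from the minimum at the reactant end of the path. The saddle point and the minima on both sides of it were optimised at this level, and every other level is a single point on those geometries. The geometry's own level yields a barrier of 82.5 kcal/mol in electronic energy above the minimum at the reactant end of the path at B3LYP-D3(BJ)/def2-SVP in the gas phase. For the product end it yields a reaction energy in electronic energy between the minima at the two ends of the path at B3LYP-D3(BJ)/def2-SVP in the gas phase that comes to 56.8 kcal/mol.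

Now the other levels, starting with the one whose name differs only by the missing dispersion term. There the calculation finds a barrier of 83.2 kcal/mol in electronic energy above the minimum at the reactant end of the path at B3LYP/def2-SVP//B3LYP-D3(BJ)/def2-SVP in the gas phase. Set against the starting level, going from B3LYP-D3(BJ)/def2-SVP to B3LYP/def2-SVP//B3LYP-D3(BJ)/def2-SVP, in electronic energy in the gas phase, moves the barrier, counted from the minimum at the reactant end of the path, by 0.7 kcal/mol, which counts as about the same. The same single points lead to a reaction energy in electronic energy between the minima at the two ends of the path at B3LYP/def2-SVP//B3LYP-D3(BJ)/def2-SVP in the gas phase that comes to 58.3 kcal/mol.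

Next come the two levels with the other basis set. One of them has a barrier of 78.9 kcal/mol in electronic energy above the minimum at the reactant end of the path at M06-2X/def2-TZVP//B3LYP-D3(BJ)/def2-SVP in the gas phase. As its shift, going from B3LYP-D3(BJ)/def2-SVP to M06-2X/def2-TZVP//B3LYP-D3(BJ)/def2-SVP, in electronic energy in the gas phase, lowers the barrier, counted from the minimum at the reactant end of the path, by 3.6 kcal/mol. For the two ends of the path it has a reaction energy in electronic energy between the minima at the two ends of the path at M06-2X/def2-TZVP//B3LYP-D3(BJ)/def2-SVP in the gas phase that comes to 53.8 kcal/mol.

The remaining level puts the step at a barrier of 78.3 kcal/mol in electronic energy above the minimum at the reactant end of the path at ωB97M-V/def2-TZVP//B3LYP-D3(BJ)/def2-SVP in the gas phase. With it goes a reaction energy in electronic energy between the minima at the two ends of the path at ωB97M-V/def2-TZVP//B3LYP-D3(BJ)/def2-SVP in the gas phase that comes to 50.1 kcal/mol. As for the shift, going from B3LYP-D3(BJ)/def2-SVP to ωB97M-V/def2-TZVP//B3LYP-D3(BJ)/def2-SVP, in electronic energy in the gas phase, lowers the barrier, counted from the minimum at the reactant end of the path, by 4.2 kcal/mol.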